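I start with the drawing. The reaction is `COC(=O)[N:9]=[N+:8]=[N-:6].CCOC[C:4]#[CH:5]>>CCOC[c:4]1[n:9](C(=O)OC)[n:8][n:6][cH:5]1`. N9 is the end of the nitrogen chain that carries the methoxycarbonyl group, bonded through the carbonyl carbon. N8 sits in the middle with a formal plus charge, and N6 is the bare end with a formal minus charge. On the other molecule, C4 carries the ethoxymethyl group and C5 carries one hydrogen.

Now the product. N9-C4 forms. N6-C5 forms. These two new bonds close a ring of five atoms: C4, N9, N8, N6 and C5. So the methoxycarbonyl group on N9 and the ethoxymethyl group on C4 end up on neighbouring ring atoms, and the hydrogen stays on C5. The step drawn here, read from left to right, is a 1,3-dipolar cycloaddition of an azide to an alkyne. At the saddle point the reacting atoms form a ring of five atoms.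

The geometries come from B3LYP-D3(BJ)/def2-SVP in the gas phase: the saddle point and the minima on both sides were optimised there. The other two levels, B3LYP/6-31G(d) and B3LYP-D3(BJ)/6-31G(d), are single points on those structures. That gives me three questions. How high is the barrier? How far does that number differ from level to level? What is the energy at the other end of the path? What follows is electronic energy at B3LYP-D3(BJ)/def2-SVP in the gas phase, with each barrier counted from the separated molecules, wherever nothing else is named.

I take the shifts before the barriers. I begin with B3LYP/6-31G(d). Going from B3LYP-D3(BJ)/def2-SVP to B3LYP/6-31G(d)//B3LYP-D3(BJ)/def2-SVP, in electronic energy in the gas phase, raises the barrier, counted from the separated molecules, by 4.2 kcal/mol. Then I take B3LYP-D3(BJ)/6-31G(d), which uses the basis set of the previous level. Going from B3LYP-D3(BJ)/def2-SVP to B3LYP-D3(BJ)/6-31G(d)//B3LYP-D3(BJ)/def2-SVP, in electronic energy in the gas phase, lowers the barrier, counted from the separated molecules, by 2.0 kcal/mol.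

Now the barriers themselves, starting from the level of the geometries. Keeping the structures of the saddle point and of the minima on both sides as B3LYP-D3(BJ)/def2-SVP gave them, the barrier in electronic energy above the separated molecules in the gas phase is 13.5 kcal/mol at B3LYP-D3(BJ)/def2-SVP, 17.7 kcal/mol at B3LYP/6-31G(d) and 11.5 kcal/mol at B3LYP-D3(BJ)/6-31G(d).

That leaves the last question, the other end of the path. I keep the same order of levels. The step comes out with a reaction energy of -68.1 kcal/mol between the separate, relaxed molecules of the two sides, in electronic energy at B3LYP-D3(BJ)/def2-SVP in the gas phase. Next stands a reaction energy of -63.2 kcal/mol between the separate, relaxed molecules of the two sides, in electronic energy at B3LYP/6-31G(d)//B3LYP-D3(BJ)/def2-SVP in the gas phase. Then comes a reaction energy of -70.2 kcal/mol between the separate, relaxed molecules of the two sides, in electronic energy at B3LYP-D3(BJ)/6-31G(d)//B3LYP-D3(BJ)/def2-SVP in the gas phase.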